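A single nitrogen, which keeps its own hydrogen, links two vinyl units in the organic reactant, and its partner is a hydrogen molecule; the reaction as drawn is `C/[CH:2]=[CH:8]/N[CH:6]=[CH2:9].[H][H]>>C[CH2:2][CH:8]1N[CH:6]1[CH3:9]`. On one side of the nitrogen stands C8, doubly bonded to C2, and C2 carries a methyl group. On the other side stands C6, doubly bonded to C9, a bare methylene end. The chain C2, C8, nitrogen, C6, C9 thus has five heavy atoms, and the only substituent on it is that methyl group at C2.

Comparing the two sides of the drawing gives the bonds that change. Three bonds form: C2-Ha, C9-Hb and C8-C6. One bond breaks: Ha-Hb. C6-C9 and C8-C2 each drop to a single bond. The new C8-C6 bond closes a three-membered ring with the nitrogen, and C8 and C6 keep their bonds to that nitrogen as drawn. In the drawn product, C8 bears an ethyl group and C6 a methyl group.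

What should such a step cost, and how should it run? The forecaster argued that three costs would fall in one step: a strong, nonpolar hydrogen-hydrogen bond to break, a three-membered ring to close, and the conjugation of the nitrogen lone pair to give up. It expected the barrier to carry all of them at once. The forecaster reasoned that the hydrogen molecule would have to stretch before either carbon could bind a hydrogen atom. It expected the loss of Ha-Hb to be the earlier change, with C9-Hb close behind. The forecaster judged the transition state to be late because the climb would be so costly. From the structures one would expect a path in two stages: hydrogen delivery and then ring closure.

Where does the transition state lie, and how do the bond changes relate along the path? The account now follows the path from the reactant end toward the product end, and it stays with what the calculation shows. For all that comes next, energies are given in electronic energy at B3LYP-D3(BJ)/def2-SVP in the gas phase, unless something else is named, and a barrier is counted from the complex of the two partners. Throughout, by bond order is meant the Wiberg bond order in the IAO basis.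

Four atom pairs carry the change: the two pairs of carbon and incoming hydrogen, the pair of ring carbons, and the pair of hydrogens themselves. At 3% of the stretch of the path in which the bonds change the electronic energy at B3LYP-D3(BJ)/def2-SVP in the gas phase is 32.5 kcal/mol above the complex of the two partners, with C2-Ha at 2.06 Å (bond order 0.04), C9-Hb at 2.05 Å (0.04), C8-C6 at 2.12 Å (0.08), Ha-Hb at 0.78 Å (0.93).

The next matter is the position of the saddle point within this stretch. The transition state comes at 49% of the stretch of the path in which the bonds change. As to its character, the blind forecast that the transition state would be late does not hold: judged by how far the bond changes have come, the transition state is early. Among the bonds that form, C2-Ha, C9-Hb and C8-C6 are about equally far along at the transition state.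

The height of that saddle point comes next. The calculation places it at a barrier of 50.3 kcal/mol in electronic energy above the complex of the two partners at B3LYP-D3(BJ)/def2-SVP in the gas phase. Beside that figure stands a barrier of 53.1 kcal/mol in electronic energy above the complex of the two partners at ωB97M-V/def2-TZVP//B3LYP-D3(BJ)/def2-SVP in the gas phase. The blind forecast of 65.0 kcal/mol for the barrier in electronic energy above the complex of the two partners at B3LYP-D3(BJ)/def2-SVP in the gas phase lies 14.7 kcal/mol over the calculated value.

There remains the sequence of the bond changes, taken first for the two new bonds to hydrogen atoms. Along the path C9-Hb and C2-Ha change together. Concerning the sequence at the hydrogen pair, the blind forecast that Ha-Hb would change before C9-Hb along the path stays open: the calculation does not settle it. The forecast that the path would run in two stages does not hold: the path has a single stage.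

Past the saddle point, the same four atom pairs are again the thing to look at. At 73% of the stretch of the path in which the bonds change the electronic energy at B3LYP-D3(BJ)/def2-SVP in the gas phase is 29.4 kcal/mol above the complex of the two partners, with C2-Ha at 1.23 Å (bond order 0.80), C9-Hb at 1.22 Å (0.82), C8-C6 at 1.93 Å (0.74), Ha-Hb at 1.35 Å (0.10). At 73% of that stretch the path is not yet at its end: the energy there lies 48.5 kcal/mol above the minimum at the product end of the path. For the whole step the calculation gives a reaction energy of -19.1 kcal/mol in electronic energy between the minima at the two ends of the path at B3LYP-D3(BJ)/def2-SVP in the gas phase.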